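I begin with what is drawn: `c1cc(-c2c[nH]cn2)c(cc1)/[CH:8]=[CH:7]/C(=O)N1C(=O)C=CCC1.[CH:1]1=[CH:5][CH:4]=[CH:9]C1>>C1C(N(C(=O)[C@H:7]2[C@@H:8]([C@@H:9]3C[C@H:1]2[CH:5]=[CH:4]3)c2c(-c3nc[nH]c3)cccc2)CCC=1)=O`. I read the left side. The substrate has a double bond between C7 and C8. C7 carries a carbonyl group, and that carbonyl carbon is bonded to the nitrogen of a ring. This ring has its own double bond, and the drawn product keeps it. C8 carries a benzene ring with an imidazole ring on the neighbouring ring carbon. The cyclopentadiene has double bonds at C9-C4 and C5-C1, and one methylene carbon joins C9 to C1.

Now the right side. Two new bonds form, C8-C9 and C7-C1. C7-C8, C9-C4 and C5-C1 each drop to a single bond. C4-C5 turns into a double bond. The methylene carbon now bridges C9 and C1. I commit to that much from the drawing.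

The reaction is a Diels-Alder reaction.

Next I take up a forecast. The forecaster had the drawings, the changing bonds, the method and what was asked, and no number. The forecaster reasoned that the imide nitrogen would share its lone pair with two carbonyl groups. It concluded that this acyl group should withdraw electrons harder than a simple ester. It reasoned that C8 would be the more electrophilic end. The forecaster expected charge from the diene to build enolate character at C7. It expected the aryl group on C8 to temper the difference between the two forming bonds. The forecaster expected C8-C9 to be the shorter forming bond at the transition state. It expected C7-C1 to be the longer one.

Then the barrier. The forecaster thought cyclopentadiene a reactive diene. It expected the imide to bring the barrier down. It expected the lost conjugation of the aryl group to push the barrier up. The forecaster concluded that these effects would partly cancel.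

Now I turn to the calculation. Both energies and geometries were computed with the neural network potential OrbMol v2. The potential imitates ωB97M-V with def2-TZVPD. Geometries and energies both include a correction from a small network taught on like steps at the potential's target DFT level. Barriers are counted from the separated molecules, as gas-phase electronic energy.

How high is the climb? I get an activation barrier of 14.7 kcal/mol. The blind forecast of 12.0 kcal/mol for the barrier turned out 2.7 kcal/mol too low. For the whole step I note a -23.1 kcal/mol reaction energy, between the separate, relaxed molecules of the two sides. The path was traced from one initial conformer.

I move to the bonds. GFN2-xTB yielded both the charges and the Wiberg bond orders. The two new bonds show a C8-C9 bond order of 0.40 in the transition structure and a C7-C1 bond order of 0.28. The alkene bond of the substrate carries a C7-C8 bond order of 1.39. The three ring bonds of the diene carry a C9-C4 bond order of 1.41, a C4-C5 bond order of 1.42 and a C5-C1 bond order of 1.46.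

Lengths come last. I fix the finished bonds, with C8-C9 at 1.57 Å at the path's product end and C7-C1 measuring 1.57 Å at the path's product end. Then I look at the saddle point, which has C8-C9 measuring 2.09 Å in the transition structure. The guess of 2.10 Å for C8-C9 lay 0.01 Å too long. Next comes C7-C1 measuring 2.28 Å in the transition structure. The guess of 2.35 Å for C7-C1 lay 0.07 Å too long. The carbonyl group on the alkene lies under the diene (endo), and the other approach is not told here.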